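Problem. Take the ring closure `[H]/[N:6]=[CH:5]/CN[CH:1]=O>>O=[C:1]1NC[CH2:5][NH:6]1`, in which an open-chain formamide with an imine at the other end of the chain becomes a five-membered cyclic urea. How high is the barrier, and where does the transition state stand between the two sides? For the energies, what follows is enthalpy at B97-D3/def2-mSVP in the gas phase wherever nothing else is named, with each barrier counted from the reactant as the data set optimised it. The saddle point and the energies at B97-D3/def2-mSVP come from the data set of Grambow, Pattanaik and Green, which checked that the motion of the imaginary mode fits the bonds that change and reports no path followed down from the saddle point; ours, on the data set's geometries, are the bond orders, the charges and any energy named at B3LYP-D3(BJ)/def2-SVP. The data set lists this step in the opposite direction: the side told here as the reactant is the one that it lists as the product, and the barrier told here is counted from the data set's own energies of the saddle point and of that side.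

Solution. Read the drawn structures. In the reactant, C1 is the formyl carbon: it carries the oxygen, the amide nitrogen and H1. Two atoms further down the chain sits the imine, with C5 double-bonded to N6. In the product, C1 is bonded to N6, which gives the five-membered ring, and the former H1 stands on C5, now a methylene carbon. So C1-H1 breaks, C5-H1 forms and C1-N6 forms, while N6-C5 drops to a single bond. The four reacting atoms C1, H1, C5 and N6 make up a ring of four atoms at the transition state: the formyl carbon-hydrogen bond is added across the imine double bond.

What does the geometry at the saddle point look like? In the reactant the calculation gives C1-H1 at 1.12 Å in the reactant as the data set optimised it. At the saddle point it gives 1.41 Å for C1-H1 and 1.78 Å for C5-H1 and 1.64 Å for C1-N6 at the transition state. For the two bonds that form, the product has C1-N6 at 1.40 Å in the product as the data set optimised it and C5-H1 at 1.10 Å.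

How far has each bond changed at the saddle point? On what the words mean: charges are IAO charges and bond orders are Wiberg bond orders in the IAO basis, at B3LYP-D3(BJ)/def2-SVP on the data set's geometries. For the bond that closes the ring, the calculation finds that C1-N6 has made 63% of its change in bond order at the transition state. For the two bonds to the hydrogen it finds that C1-H1 has made 45% of its change in bond order, and C5-H1 has made 28% of its change in bond order. Which of the two new bonds counts for more there? According to the calculation, the bond order of C1-N6 at the transition state, 0.69, is larger than that of C5-H1, 0.26. The imine bond appears as N6-C5 with a bond order of 1.35 at the transition state.

What sort of hydrogen is being handed over? The calculation puts 0.08 e on H1 in the reactant as the data set optimised it, and -0.10 e on H1 at the transition state.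

Where does the transition state then stand overall? As the calculation has it, the three forming and breaking bonds have made 45% of their change in bond order on average, and the transition state is central.

How high is the climb? The calculation gives a barrier in enthalpy at B97-D3/def2-mSVP in the gas phase (above the reactant as the data set optimised it) that comes to 69.9 kcal/mol. And what does ring closure bring in energy? For that it gives a reaction energy in enthalpy at B97-D3/def2-mSVP in the gas phase (between the two sides as the data set optimised them) that comes to -20.4 kcal/mol. For the way back, opening the cyclic urea again, it gives a reverse barrier in enthalpy at B97-D3/def2-mSVP in the gas phase (above the product as the data set optimised it) that comes to 90.3 kcal/mol.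

The answer: a barrier of 69.9 kcal/mol in enthalpy at B97-D3/def2-mSVP in the gas phase (above the reactant as the data set optimised it); a central transition state.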